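The bonds to be made and broken are read off the reaction `[CH:8]#[N+:2][NH-:5].COC[C:1]#[CH:4]>>COC[c:1]1[cH:8][n:2][nH:5][cH:4]1`. The step drawn here, read from left to right, is a 1,3-dipolar cycloaddition of a nitrile imine to an alkyne. Two bonds have to form, C8-C1 and N5-C4, and none breaks. C8-N2 and C1-C4 are drawn as triple bonds on the left of the arrow only; on the right, each stands in the new ring. The nitrile imine is a chain of three heavy atoms. C8 carries one hydrogen and is joined by its triple bond to N2, which carries no hydrogen and bears the formal positive charge. N2 is singly bonded to N5, which carries one hydrogen and bears the formal negative charge. This molecule has no further substituent, and its two end atoms, C8 and N5, are the atoms that take up the new bonds. In the alkyne, C1 and C4 are the two carbons of the triple bond. C4 is the terminal carbon and carries one hydrogen. C1 carries the methoxymethyl group, a methylene joined through oxygen to a methyl group. The pairing as drawn puts C8 on the substituted carbon C1 and N5 on the terminal carbon C4. At the saddle point, the reacting atoms form a ring of five atoms. The product is a neutral pyrazole, whose five-membered ring is new and closed by C8-C1 and N5-C4; C1 now bears the methoxymethyl group, while C8, C4 and N5 each keep one hydrogen. Geometries from B3LYP-D3(BJ)/def2-SVP; on them electronic energies in the gas phase, barriers from the separated molecules. 10.1 kcal/mol at B3LYP/def2-SVP, 5.4 kcal/mol at B3LYP-D3(BJ)/def2-SVP: this step's barrier moves by -4.7 kcal/mol between the two. The class's own record, 103 steps computed alike: a median move of -5.8 kcal/mol, eight of ten from -7.5 kcal/mol to -4.8 kcal/mol: this step lies over the upper end of that span. The barrier at B3LYP/def2-SVP with the class's median added came within 1.7 kcal/mol of the barrier at B3LYP-D3(BJ)/def2-SVP in eight of ten or more of these steps: allow for as much on a next step of the class. For this step too the sum came within the allowance: 4.3 kcal/mol, 1.1 kcal/mol from its barrier at B3LYP-D3(BJ)/def2-SVP; that allowance is the span's longer side: a step can lie beyond the nearer end of the span and within the allowance; without the median added the miss is 4.7 kcal/mol; this step is itself among the 103 steps counted.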